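`CC(=O)/[CH:5]=[CH:7]/[O:8][CH2:4]/[CH:3]=[CH:6]/C>>CC(=O)[C@H:5]([C@H:6](C)[CH:3]=[CH2:4])[CH:7]=[O:8]`

Drawn on the left is an open chain: a methyl ketone joined to a vinyl ether, whose oxygen holds a butenyl group. On the right stands a branched aldehyde with a ketone group and a vinyl end. One bond forms, C5-C6, and one bond breaks, O8-C4. Is it the ether oxygen of the chain whose charge becomes more negative than any other on the way to the transition state?

Reactant end of the path, transition state, product end: in that order, the labelled atoms' IAO charges, at B3LYP-D3(BJ)/def2-SVP, in e: C5 -0.31, -0.27, -0.21; C7 0.13, 0.19, 0.26; O8 -0.30, -0.42, -0.37; C4 -0.04, -0.12, -0.29; C3 -0.16, -0.17, -0.12; C6 -0.11, -0.02, -0.07.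

O8 is the oxygen that joins the enone carbons to the butenyl methylene in the reactant and is the aldehyde oxygen in the product; on the way to the transition state O8 has become more negative by 0.12 e: the largest such shift among the labelled atoms.

About half of the shift in charge on the labelled atoms is done by the transition state.

The Wiberg bond orders (IAO basis, at B3LYP-D3(BJ)/def2-SVP) of the bonds that change, again at the reactant end of the path, the transition state and the product end: C5-C6 0.00, 0.24, 0.92; O8-C4 0.92, 0.32, 0.00; C7-O8 1.15, 1.50, 1.93; C4-C3 1.03, 1.46, 1.97; C5-C7 1.69, 1.39, 0.97; C3-C6 1.91, 1.48, 1.01.

O8-C4 is the link between the ether oxygen and the methylene carbon, and C5-C6 joins the carbon next to the ketone group to the methyl-bearing alkene carbon; among the bonds that form or break the one furthest along at the transition state is O8-C4, which breaks, at 65% of its change in bond order; the one least far along is C5-C6, which forms, at 26%.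

A synchronicity of 1 would mean that the bonds that form or break (C5-C6 and O8-C4) have all gone through the same share of their change in bond order at the transition state; it is 0.58, and the bonds that only change their order are not counted in it.

Added up over the changing bonds that end at one atom, the Wiberg orders at the reactant end of the path, at the transition state and at the product end come to: O8 (O8-C4 and C7-O8): 2.07, 1.82, 1.93, lowest at the transition state.

The reacting atoms, from C5 round to C6, make up a ring of six atoms in a boat shape at the transition state, and for the climb to it the calculation finds a barrier in electronic energy above the reactant at its lowest located minimum at ωB97M-V/def2-TZVP//B3LYP-D3(BJ)/def2-SVP in the gas phase that comes to 36.1 kcal/mol.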